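`CO[c:8]1[n:2][n:5][cH:4][n:6][n:11]1.[CH:3]#[CH:10]`

A methoxy group sits on C8 and a plain hydrogen on C4. C8 has N2 and N11 as ring neighbours, while C4 has N5 and N6. The ring has six members, four nitrogens and two carbons. The other molecule is acetylene, with one hydrogen each on C3 and C10. Drawn out: `CO[c:8]1[n:2][n:5][cH:4][n:6][n:11]1.[CH:3]#[CH:10]>>CO[C@:8]12[N:2]=[N:5][C@H:4]([N:6]=[N:11]1)[CH:10]=[CH:3]2`. As drawn, from left to right, this step is a Diels-Alder reaction of an azine with an alkyne. Two bonds form, C8-C3 and C4-C10. The product is drawn with double bonds at N2-N5, N11-N6 and C3-C10.

From the structures the forecaster reasoned that the nitrogen-rich ring should want an electron-rich partner. Plain acetylene would be only modest in that role, and that should keep the barrier from being very low. The methoxy group on C8 was thought to donate into the ring and raise the barrier a little. The forecaster argued that an alkyne would be stiffer than an alkene and that the ring's weak stabilization and one alkyne pi bond would be given up. It reasoned that the barrier should therefore sit somewhat above that of a very reactive electron-poor diene. For the reaction energy, the forecaster reasoned that trading two pi bonds for two sigma bonds should normally be well downhill. The forecaster thought the bicyclic product with its three unsaturated bridges and weakly stabilized nitrogen-nitrogen double bonds would eat into that gain. So the value should be clearly exothermic but not large.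

Now the energies. Here the level is ωB97M-V/def2-TZVP//B3LYP-D3(BJ)/def2-SVP in the gas phase, energies are told in electronic energy and a barrier is measured from the separated molecules, save where something else is named. The calculation gives a 19.8 kcal/mol barrier at ωB97M-V/def2-TZVP//B3LYP-D3(BJ)/def2-SVP in the gas phase, in electronic energy, above the separated molecules. On the height of the climb, the blind forecast of 21.0 kcal/mol for the barrier in electronic energy above the separated molecules at ωB97M-V/def2-TZVP//B3LYP-D3(BJ)/def2-SVP in the gas phase came out 1.2 kcal/mol too high, which counts as a hit.

The two partners also form a complex, and that minimum is a second place to start the count. From there the saddle point stands at a 23.7 kcal/mol barrier at ωB97M-V/def2-TZVP//B3LYP-D3(BJ)/def2-SVP in the gas phase, in electronic energy, above the complex of the two partners. The distance between the two zeros has its own figure. Counted from the complex of the two partners the barrier in electronic energy at B3LYP-D3(BJ)/def2-SVP in the gas phase is 5.1 kcal/mol higher than counted from the separated molecules. One caution: in a basis of this size each partner borrows the other's basis functions once the two are close, which lowers the complex and the transition state by a few kcal/mol against the separated molecules (basis-set superposition).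

Next, hold the geometries fixed and swap the method. With the saddle point and the minima on both sides kept as optimised at B3LYP-D3(BJ)/def2-SVP, the barrier in electronic energy above the separated molecules in the gas phase comes to 16.2 kcal/mol at B3LYP-D3(BJ)/def2-SVP, 14.3 kcal/mol at B3LYP-D3(BJ)/6-31G(d), 19.1 kcal/mol at B3LYP-D3(BJ)/def2-TZVP, 12.5 kcal/mol at PBE0-D3(BJ)/def2-SVP and 19.8 kcal/mol at ωB97M-V/def2-TZVP. For the basis set, going from B3LYP-D3(BJ)/def2-SVP to B3LYP-D3(BJ)/6-31G(d)//B3LYP-D3(BJ)/def2-SVP, in electronic energy in the gas phase, lowers the barrier, counted from the separated molecules, by 1.9 kcal/mol, and going from B3LYP-D3(BJ)/def2-SVP to B3LYP-D3(BJ)/def2-TZVP//B3LYP-D3(BJ)/def2-SVP, in electronic energy in the gas phase, raises the barrier, counted from the separated molecules, by 2.9 kcal/mol. For the functional, going from B3LYP-D3(BJ)/def2-SVP to PBE0-D3(BJ)/def2-SVP//B3LYP-D3(BJ)/def2-SVP, in electronic energy in the gas phase, lowers the barrier, counted from the separated molecules, by 3.7 kcal/mol.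

Last, where the step leads. The path ends with a -29.6 kcal/mol reaction energy at ωB97M-V/def2-TZVP//B3LYP-D3(BJ)/def2-SVP in the gas phase, in electronic energy, between the minima at the two ends of the path. The same path has a -28.5 kcal/mol reaction energy at B3LYP-D3(BJ)/def2-SVP in the gas phase, in electronic energy, between the minima at the two ends of the path. The calculation also has a -36.0 kcal/mol reaction energy at ωB97M-V/def2-TZVP//B3LYP-D3(BJ)/def2-SVP in the gas phase, in electronic energy, between the separate, relaxed molecules of the two sides. The blind forecast of -20.0 kcal/mol for the reaction energy in electronic energy between the separate, relaxed molecules of the two sides at ωB97M-V/def2-TZVP//B3LYP-D3(BJ)/def2-SVP in the gas phase came out 16.0 kcal/mol too high.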